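`O[C@H:6]1COC=[N:1][CH2:8]1`

Which bonds between the named atoms C6, C8, N1 and H8 have to be made and broken in `O[C@H:6]1COC=[N:1][CH2:8]1>>O[CH2:6]COC=[N+:1]=[CH-:8]`? The bonds that change in this step: a carbon-hydrogen bond forms, a carbon-carbon bond breaks, a carbon-hydrogen bond breaks and a carbon-nitrogen single bond becomes a double bond; the members of its class, steps that start from one molecule, drawn from two public data sets and recomputed here, share this pattern. Of a structure only the changing bonds, and which of them have an atom in common, decide on membership; 10 non-hydrogen atoms is the largest member's size.

What is the reactant? It is a six-membered ring of four carbons, one oxygen and one nitrogen.

What sits at the reacting atoms? C6 bears a hydroxyl group and one hydrogen, and its ring neighbours are C8 and the methylene group next to the ring oxygen. C8 is a methylene carbon between C6 and N1, holding H8 and a second hydrogen. N1 has a single bond to C8 and a double bond to the ring carbon that also bears the ring oxygen.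

Which changes fall on these atoms? C8-H8 breaks and C6-H8 forms. C6-C8 breaks in the same step, and the ring opens. N1-C8 rises to a double bond. At the saddle point, three of the four named atoms form a ring, and the fourth lies outside it.

What is new in the product? It is an open chain. C6 is now a methylene carbon carrying the hydroxyl group and the former H8. C8 is a chain end with one hydrogen and a formal negative charge, and N1 has a formal positive charge and a double bond on each side.

Measured from the minimum at the reactant end of the path, the two barriers share one level, B3LYP-D3(BJ)/def2-SVP in the gas phase, which also gave geometries and harmonic frequencies; in this class one molecule passes through the saddle point. To the electronic barrier is added the change in zero-point energy, the energy that a molecule's vibrations keep even at absolute zero. A correction of -4.9 kcal/mol leads from this step's barrier of 81.8 kcal/mol in electronic energy to 76.9 kcal/mol with zero-point energy. Over 89 counted steps of the class: a median correction of -5.0 kcal/mol, -5.6 kcal/mol to -4.2 kcal/mol for four in five; this step's correction lies inside that range. To estimate a further step of this class, take 5.0 kcal/mol off its electronic barrier and expect to be within 0.8 kcal/mol, as for at least four in five counted steps. Checked on this step itself: 76.8 kcal/mol from the rule, 76.9 kcal/mol from the calculation, a distance of 0.1 kcal/mol, inside the margin. With the geometries unchanged, a better level, ωB97M-V/def2-TZVP, gives this step an electronic barrier of 92.0 kcal/mol.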